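Look first at what sits on the reacting atoms. The diene `[CH2:7]=[CH:3][C:2](=[CH2:6])Cl` carries a chlorine on C2, an inner carbon, while its ends C6 and C7 are plain methylene groups. The partner `[CH2:5]=[CH:8]C(=O)OCC#N` has the ester group on C8, with a cyanomethyl tail beyond the ester oxygen, and C5 is an unsubstituted methylene end. What has to happen? C7-C8 forms and C6-C5 forms. C7-C3, C2-C6 and C8-C5 each drop to a single bond, and C3-C2 rises to a double bond. The product `N#CCOC(=O)[C@@H]1CC=C(Cl)CC1` is a cyclohexene with the chlorine on its double bond. At the transition state the reacting atoms form a ring of six atoms, and the path treated is the endo one, with the ester carbonyl group s-cis to the C8-C5 double bond.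

How high would you put the climb from the drawings alone? The forecaster reasoned that the ester group pulls electrons from the alkene and makes it reactive. It thought the chlorine gives and takes electrons at once, so that the polarity difference between the partners should be small. The cyanomethyl tail was expected to change little. For the reaction energy, the forecaster argued that two pi bonds are traded for two sigma bonds, which should release a great deal of energy. It reasoned that the lost conjugation would cost only a small part of that.

Now you need a convention, and here it is: barriers are counted from the separated molecules; unless something else is named they are given in electronic energy, in the gas phase, at ωB97M-V/def2-TZVP//B3LYP-D3(BJ)/def2-SVP. For this saddle point the calculation finds a 14.3 kcal/mol barrier in electronic energy above the separated molecules at ωB97M-V/def2-TZVP//B3LYP-D3(BJ)/def2-SVP in the gas phase. On the barrier, the blind forecast of 18.5 kcal/mol for the barrier in electronic energy above the separated molecules at ωB97M-V/def2-TZVP//B3LYP-D3(BJ)/def2-SVP in the gas phase came out 4.2 kcal/mol too high. The product side comes with a reaction energy of -47.9 kcal/mol in electronic energy between the separate, relaxed molecules of the two sides at ωB97M-V/def2-TZVP//B3LYP-D3(BJ)/def2-SVP in the gas phase. The blind forecast of -40.0 kcal/mol for the reaction energy in electronic energy between the separate, relaxed molecules of the two sides at ωB97M-V/def2-TZVP//B3LYP-D3(BJ)/def2-SVP in the gas phase came out 7.9 kcal/mol too high.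

From where else can you count? The two partners form a complex on the way in, and from that zero the same saddle point shows a 17.5 kcal/mol barrier in electronic energy above the complex of the two partners at ωB97M-V/def2-TZVP//B3LYP-D3(BJ)/def2-SVP in the gas phase.

What do other levels make of the same geometries? You can set them side by side: with the saddle point and the minima on both sides kept as optimised at B3LYP-D3(BJ)/def2-SVP, the barrier in electronic energy above the separated molecules in the gas phase comes to 7.0 kcal/mol at B3LYP-D3(BJ)/def2-SVP, 11.0 kcal/mol at B3LYP-D3(BJ)/def2-TZVP, 11.5 kcal/mol at M06-2X/6-311+G(d,p), 9.6 kcal/mol at M06-2X/6-31G(d) and 14.3 kcal/mol at ωB97M-V/def2-TZVP. Against the level of the geometry itself, in electronic energy in the gas phase, the change from B3LYP-D3(BJ)/def2-SVP to B3LYP-D3(BJ)/def2-TZVP//B3LYP-D3(BJ)/def2-SVP raises the barrier, counted from the separated molecules, by 4.1 kcal/mol. For the other functional, in electronic energy in the gas phase, the change from B3LYP-D3(BJ)/def2-SVP to M06-2X/6-311+G(d,p)//B3LYP-D3(BJ)/def2-SVP raises the barrier, counted from the separated molecules, by 4.5 kcal/mol. With its other basis set, in electronic energy in the gas phase, the change from B3LYP-D3(BJ)/def2-SVP to M06-2X/6-31G(d)//B3LYP-D3(BJ)/def2-SVP raises the barrier, counted from the separated molecules, by 2.6 kcal/mol.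

And the medium? For acetonitrile, going from the gas phase to the SMD (solvation model based on density) continuum model of acetonitrile at B3LYP-D3(BJ)/def2-SVP, in electronic energy, moves the barrier, counted from the separated molecules, by 0.4 kcal/mol, which counts as about the same. For toluene, going from the gas phase to the SMD (solvation model based on density) continuum model of toluene at B3LYP-D3(BJ)/def2-SVP, in electronic energy, moves the barrier, counted from the separated molecules, by 0.0 kcal/mol, which counts as about the same.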